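Start with the drawing: `FC(F)[C:9]([CH:4]=[C:10]=[O:5])=[O:7].C[C:6]#[CH:3]>>C[c:6]1[o:7][c:9](C(F)F)[cH:4][c:10](=[O:5])[cH:3]1`. The difluoromethyl group sits on C9, which also carries the carbonyl oxygen O7 and is joined to C4. C4 is joined to the ketene carbon C10, and C10 carries O5. In the alkyne the methyl group sits on C6, and C3 is the terminal carbon with its hydrogen. Two bonds form, O7-C6 and C10-C3. C9-C4 rises to a double bond, C3-C6 drops from a triple to a double bond, and O7-C9 and C4-C10 each drop to a single bond. The product as drawn has a six-membered ring. The step drawn here, read from left to right, is a [4+2] cycloaddition of an alpha-oxoketene with an alkyne to a 4H-pyran-4-one.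

From the structures one would expect C10 to be strongly electrophilic. The forecaster reasoned that the difluoromethyl group on C9 made the oxadiene an even better acceptor. It reasoned that the methyl group would help C6 carry positive charge. Alkynes should be poorer partners than alkenes, but the forecaster argued that the reactive oxadiene and the polar push-pull character would offset this. The forecaster expected the step to run downhill. It reasoned that two new sigma bonds would replace the alkyne pi bond and the ketene carbon-carbon pi bond. It expected ring delocalization and loss of the cumulene to add to the driving force.

How high is the barrier? Unless something else is named, an energy here is an electronic energy at ωB97M-V/def2-TZVP on geometries from B3LYP-D3(BJ)/def2-SVP in the gas phase, and a barrier is counted from the separated molecules. For this saddle point the calculation gives a barrier of 18.5 kcal/mol in electronic energy above the separated molecules at ωB97M-V/def2-TZVP//B3LYP-D3(BJ)/def2-SVP in the gas phase. On the height of the climb, the blind forecast of 22.0 kcal/mol for the barrier in electronic energy above the separated molecules at ωB97M-V/def2-TZVP//B3LYP-D3(BJ)/def2-SVP in the gas phase lies 3.5 kcal/mol over the calculated value.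

Now the same geometries under other functionals and basis sets: the barrier in electronic energy above the separated molecules in the gas phase, always with the saddle point and the minima on both sides as optimised at B3LYP-D3(BJ)/def2-SVP, comes to 11.3 kcal/mol at B3LYP-D3(BJ)/def2-SVP, 15.8 kcal/mol at M06-2X/6-31G(d), 19.3 kcal/mol at M06-2X/def2-TZVP, 18.9 kcal/mol at ωB97X-D/def2-TZVP and 18.5 kcal/mol at ωB97M-V/def2-TZVP. Taking the shifts one at a time, set against B3LYP-D3(BJ)/def2-SVP, M06-2X/6-31G(d)//B3LYP-D3(BJ)/def2-SVP raises the barrier, counted from the separated molecules, by 4.5 kcal/mol, both in electronic energy in the gas phase. Next, set against B3LYP-D3(BJ)/def2-SVP, M06-2X/def2-TZVP//B3LYP-D3(BJ)/def2-SVP raises the barrier, counted from the separated molecules, by 8.0 kcal/mol, both in electronic energy in the gas phase. Then, set against B3LYP-D3(BJ)/def2-SVP, ωB97X-D/def2-TZVP//B3LYP-D3(BJ)/def2-SVP raises the barrier, counted from the separated molecules, by 7.6 kcal/mol, both in electronic energy in the gas phase.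

Continuum media come last in these notes: going from the gas phase to a conductor-like polarizable continuum model of acetonitrile at B3LYP-D3(BJ)/def2-SVP, in electronic energy, raises the barrier, counted from the separated molecules, by 2.1 kcal/mol, and going from the gas phase to the SMD (solvation model based on density) continuum model of acetonitrile at B3LYP-D3(BJ)/def2-SVP, in electronic energy, raises the barrier, counted from the separated molecules, by 1.9 kcal/mol. The other solvent goes the same way through both models: going from the gas phase to a conductor-like polarizable continuum model of toluene at B3LYP-D3(BJ)/def2-SVP, in electronic energy, raises the barrier, counted from the separated molecules, by 1.2 kcal/mol, and going from the gas phase to the SMD (solvation model based on density) continuum model of toluene at B3LYP-D3(BJ)/def2-SVP, in electronic energy, moves the barrier, counted from the separated molecules, by 0.9 kcal/mol, which counts as about the same.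

Now where the step leads. The step shows a -53.6 kcal/mol reaction energy in electronic energy between the minima at the two ends of the path at ωB97M-V/def2-TZVP//B3LYP-D3(BJ)/def2-SVP in the gas phase. It also shows a -57.2 kcal/mol reaction energy in electronic energy between the minima at the two ends of the path at B3LYP-D3(BJ)/def2-SVP in the gas phase. The calculation adds a -57.8 kcal/mol reaction energy in electronic energy between the separate, relaxed molecules of the two sides at ωB97M-V/def2-TZVP//B3LYP-D3(BJ)/def2-SVP in the gas phase. The blind forecast of -55.0 kcal/mol for the reaction energy in electronic energy between the separate, relaxed molecules of the two sides at ωB97M-V/def2-TZVP//B3LYP-D3(BJ)/def2-SVP in the gas phase lies 2.8 kcal/mol over the calculated value.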